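`CO[C@:6]12[CH:2]=[CH:9][C@H:8]([O:4][C:5]1=O)[C:3](c1cccs1)=[CH:11]2`

What else changes along with the barrier when the group on C6 is swapped in this loss of carbon dioxide?

The position that varies is the group on C6, and four groups are tried there: methoxy, fluoro, methyl and chloro. Let us read the structures before any energy comes in. Here is the methoxy member as drawn: `CO[C@:6]12[CH:2]=[CH:9][C@H:8]([O:4][C:5]1=O)[C:3](c1cccs1)=[CH:11]2>>CO[c:6]1[cH:2][cH:9][cH:8][c:3](-c2cccs2)[cH:11]1.O=[C:5]=[O:4]`. Walk around the carbon ring of the reactant by its labels: C6, C2, C9, C8, C3, C11 and back to C6. That makes six atoms, with one double bond between C2 and C9 and another between C3 and C11. A bridge of two atoms, C5 and O4, ties C6 to C8 across this ring, and C5 also bears a doubly bonded oxygen. C3 carries a thienyl group, C8 carries one hydrogen, and C6 carries the group that varies.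

The two sides of the arrow tell us what must happen. C6-C5 breaks and C8-O4 breaks in the same step, and the bridge leaves as carbon dioxide. O4-C5 rises to a double bond in that small molecule. What remains is a benzene ring with the thienyl group on C3 and the varying group on C6.

All four members share this ring, this bridge and this thienyl group. The other three reactants are `O=C1O[C@H]2C=C[C@]1(F)C=C2c1cccs1` for fluoro, `C[C@]12C=C[C@H](OC1=O)C(c1cccs1)=C2` for methyl and `O=C1O[C@@H]2C=C[C@@]1(Cl)C=C2c1cccs1` for chloro.

Where does the difference sit? It sits directly on a reacting atom, for C6 is one end of the breaking bond C6-C5. C8, the other ring atom that gives up a bond, lies three ring bonds away from C6 along either short path, through C2 and C9 or through C11 and C3. The members can be grouped by the atom that joins the varying group to C6. In the methoxy member that atom is oxygen, in the fluoro member fluorine, in the chloro member chlorine, and in the methyl member carbon. Three members thus attach a heteroatom to C6, and the methyl member attaches a carbon. Fluoro and chloro form a pair, each a single halogen atom on C6, while methoxy and methyl each bring a group of several atoms.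

Two questions are now open. How high is the barrier for each group? And which other quantity changes from member to member along with it?

Energies need a convention, so here it is. Unless something else is named, an energy here is an electronic energy at ωB97M-V/def2-TZVP on geometries from B3LYP-D3(BJ)/def2-SVP in the gas phase, and a barrier is counted from the reactant at its lowest located minimum.

How high, then, is the climb to the transition state for each group? In rising order of the barrier in electronic energy above the reactant at its lowest located minimum at ωB97M-V/def2-TZVP//B3LYP-D3(BJ)/def2-SVP in the gas phase: the methoxy member, 18.5 kcal/mol; the fluoro member, 19.6 kcal/mol, and the chloro member, 19.9 kcal/mol, and the methyl member, 20.4 kcal/mol, about the same. The spread comes out as a range of 1.9 kcal/mol between the lowest and the highest value of the barrier in electronic energy above the reactant at its lowest located minimum at ωB97M-V/def2-TZVP//B3LYP-D3(BJ)/def2-SVP in the gas phase in the series.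

Now take one other quantity at a time, beginning with the overall reaction. Does the reaction energy change from member to member along with the barrier? In rising order of the reaction energy in electronic energy between the separate, relaxed molecules of the two sides at ωB97M-V/def2-TZVP//B3LYP-D3(BJ)/def2-SVP in the gas phase: the methoxy member, -47.7 kcal/mol, and the chloro member, -46.9 kcal/mol, and the fluoro member, -46.8 kcal/mol, about the same; the methyl member, -42.2 kcal/mol.

Next comes the transition state itself. Bond orders are Wiberg bond orders in the IAO basis, at B3LYP-D3(BJ)/def2-SVP. How far have the breaking bonds come there, taking the pair as one? The two breaking bonds have made 39% of their change in bond order on average at the transition state of the methoxy member, and the transition state of the methoxy member is early. Turn to the fluoro group on C6. The two breaking bonds have made 39% of their change in bond order on average at the transition state of the fluoro member, and the transition state of the fluoro member is early. The methyl group comes next. The two breaking bonds have made 40% of their change in bond order on average at the transition state of the methyl member, and the transition state of the methyl member is early. That leaves the chloro group. The two breaking bonds have made 41% of their change in bond order on average at the transition state of the chloro member, and the transition state of the chloro member is central.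

An average covers two separate bonds, so let us open it up. One bond, C6-C5, starts at the carbon that bears the varying group, and the other, C8-O4, starts at the carbon that bears the hydrogen. How does each stand on its own? Begin again with methoxy: C6-C5 stands at 34% of its change in bond order at the transition state of the methoxy member, and C8-O4 stands at 44% of its change in bond order. Then fluoro: C6-C5 stands at 32% of its change in bond order at the transition state of the fluoro member, and C8-O4 stands at 47% of its change in bond order. Put as a plain statement, at the transition state of the fluoro member, C6-C5 is less advanced than C8-O4. Then methyl: C6-C5 stands at 31% of its change in bond order at the transition state of the methyl member, and C8-O4 stands at 48% of its change in bond order. Here too the pair can be stated directly: at the transition state of the methyl member, C8-O4 is further along than C6-C5. Then chloro: C6-C5 stands at 35% of its change in bond order at the transition state of the chloro member, and C8-O4 stands at 46% of its change in bond order.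

One last quantity puts the two bonds into a single number for each member. How evenly do they change at each transition state? The calculation puts a synchronicity of 0.87 at the transition state of the methoxy member beside a synchronicity of 0.81 at the transition state of the fluoro member. The remaining pair comes out as a synchronicity of 0.79 at the transition state of the methyl member and a synchronicity of 0.86 at the transition state of the chloro member.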